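The structure is `O=C1NCCc2n(c(c([CH2:1][c:6]3[c:5]([cH:10]ccc3)-[c:8]3[cH:3]ccc4ccc[cH:7][c:2]43)c21)C)CC(=O)O`. Beginning at the acid end, a carboxylic acid group sits on a methylene carbon attached to the pyrrole nitrogen. The carbon on one side of that nitrogen carries a methyl group, and the carbon on the other side belongs to a six-membered lactam ring fused to the pyrrole along a carbon-carbon edge. From that fused carbon, two methylene carbons lead to the lactam nitrogen, and its carbonyl carbon returns to the second fused carbon. The pyrrole carbon beside this second fused carbon carries a methylene bridge leading to a benzene ring. That ring is joined through C5 to C8 of a naphthalene unit, and C5-C8 is the moving part. The step is the passage of two linked aromatic rings through a common plane. Next to the axis, C6 bears a methylene carbon, C10 bears a hydrogen, C2 belongs to a fused ring and C3 bears a hydrogen. Going through the plane brings C6 past C3 and C10 past C2. The named hydrogens follow these atoms: H1 lies on the methylene bridge, H3 on C3, H10 on C10, and H7 on the carbon beside C2 in the second naphthalene ring.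

The drawing leaves several questions open. How far do the ring planes turn along the path? Does C5-C8 change length, and does the angle at C5 open? Which hydrogens meet on each edge, and at what distance? What energy separates the saddle point from the start, and where does the end lie?

The origin of the energies and coordinates is OrbMol v2, a neural network potential. At the start the angle between the two ring planes is about 60°, at the saddle point 3°, at the end about 75°. The torsion C6-C5-C8-C2 is 174° at the saddle. C5-C8 is 1.49 Å at the start, 1.51 Å at the saddle point and 1.49 Å at the end. The angle C6-C5-C8 goes from 123° at the start to 125° at the saddle point and to 122° at the end. On the edge where C6 faces C3, the closest contact at the transition state is H1···H3 at 1.80 Å. Where C10 passes C2, the nearest approach is H10···H7 at 1.77 Å.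

The zero is the first minimum, in gas-phase electronic energy, where nothing else is named. The path passes through a saddle point 25.2 kcal/mol above the start in electronic energy. The barrier comes from one initial conformer. The end lies 4.1 kcal/mol above the start in electronic energy. The same profile gives 21.1 kcal/mol in electronic energy for the reverse step. The potential imitates ωB97M-V in def2-TZVPD. Thermal corrections give 26.2 kcal/mol as the free energy of activation at 298 K (low modes after Grimme). The free energy of the step at 298 K comes to 2.9 kcal/mol. Only this passage was computed, not the one that brings C6 past C2.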